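Exam question: trace the step below along its path, starting from the structures and ending at its energies.

Answer: the step as drawn is `N#Cc1cccc([C:1]#[N+:4][N-:5][C:9](C2CC2)=[O:6])c1>>N#Cc1cccc(-[c:1]2[n:4][n:5][c:9](C3CC3)[o:6]2)c1`.

On the left, C1 carries a benzene ring, and that ring bears a cyano group in the meta position to C1. C1 is joined to N4 by a triple bond. N4 carries the formal positive charge, and its neighbour N5 carries the formal negative charge. N5 is bonded to C9, the carbon of an acyl group: C9 holds O6 by a double bond and also bears a cyclopropyl ring. The chain runs from C1 through N4, N5 and C9 to O6, and its two ends are C1 and O6.

On the right, the product holds a five-membered ring made of two nitrogen atoms, one oxygen atom and two carbon atoms. The cyano group and the cyclopropyl ring are drawn unchanged on both sides.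

The step drawn here, read from left to right, is a ring closure of an N-acyl nitrile imine to a 1,3,4-oxadiazole.

For the bonds below, bond orders are Wiberg bond orders in the IAO basis and charges are IAO charges.

One bond forms as drawn: C1-O6 is the new bond, and it closes the ring. In the ring as drawn with alternating bonds, N5-C9 rises to a double bond and C9-O6 drops to a single bond. C1-N4, a triple bond on the left, is a double bond of the ring on the right.

The setting, unless another is named: electronic energy, B3LYP-D3(BJ)/def2-SVP, the gas phase, with a barrier measured from the minimum at the reactant end of the path. The path has a single stage.

Where does the transition state lie? The transition state is reached at 28% of the stretch of the path in which the bonds change. The atoms to look at are C1 and O6: 28% into the stretch of the path in which the bonds change, the electronic energy at B3LYP-D3(BJ)/def2-SVP in the gas phase stands at 5.7 kcal/mol above the minimum at the reactant end of the path; C1-O6 is 2.32 Å long (bond order 0.21).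

How far has the forming bond C1-O6 come at the transition state? At the transition state the forming bond stands at 16% of its change in bond order; under 40% counts as early and over 60% as late, so it is early; the per cent of the stretch measures something else, the place on the way.

How high is the climb? The computed climb comes out as a barrier of 5.7 kcal/mol at B3LYP-D3(BJ)/def2-SVP in the gas phase, in electronic energy, above the minimum at the reactant end of the path; beside it stands a barrier of 4.4 kcal/mol at ωB97M-V/def2-TZVP//B3LYP-D3(BJ)/def2-SVP in the gas phase, in electronic energy, above the minimum at the reactant end of the path.

Where along the stretch does C1-O6 reach the middle of its change? C1-O6 is half changed at 62% of the stretch of the path in which the bonds change.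

Then C1 and O6 are the atoms to look at once more: 96% into the stretch of the path in which the bonds change, the electronic energy at B3LYP-D3(BJ)/def2-SVP in the gas phase stands at 22.2 kcal/mol below the minimum at the reactant end of the path; C1-O6 is 1.48 Å long (bond order 0.98).

At 96% of that stretch the path is not yet at its end: the energy there lies 10.9 kcal/mol above the minimum at the product end of the path. The calculation gives a reaction energy of -33.1 kcal/mol at B3LYP-D3(BJ)/def2-SVP in the gas phase, in electronic energy, between the minima at the two ends of the path. With the geometries unchanged, a better level, ωB97M-V/def2-TZVP, gives this step a reaction energy of -42.7 kcal/mol.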